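`C[C:8]1=[CH:9]C[CH:5]=[CH:4]1.C[CH:6]=[O:1]`

I start with the ring in which the bonds change. At the saddle point the reacting atoms close a ring of six: O1, C6, C9, C8, C4, C5. I go round it once to be sure. O1 is bonded to C6 in the aldehyde. C9, C8, C4 and C5 are the four carbons of the diene unit. The ring closes where the two molecules meet.

The diene is `C[C:8]1=[CH:9]C[CH:5]=[CH:4]1`, a five-membered carbocycle with a methyl group on C8. The partner is `C[CH:6]=[O:1]`, with a methyl group on C6. The product is `C[C:8]1=[CH:4][C@H:5]2C[C@@H:9]1[C@H:6](C)[O:1]2`.

Now the bonds. C9-C6 forms. C5-O1 forms. That makes two new bonds, one to each end of the carbonyl group. C9-C8 drops to a single bond. C4-C5 drops to a single bond. C8-C4 rises to a double bond. C6-O1 drops to a single bond. Nothing breaks outright. The approach in the calculation is exo.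

The methylene group of the carbocycle takes no part in the change; in the product it bridges C5 and C9. O1 and C6 form the other bridge between the same two carbons.

All structures come from one optimisation level, B3LYP-D3(BJ)/def2-SVP. The other levels are single points on those structures. What is open? How high is the barrier at the geometry's own level? What does each other level give for the same saddle point? By how much does each stand apart from the first?

I need a convention before any energy: barriers are counted from the separated molecules; unless something else is named they are given in electronic energy, in the gas phase, at B3LYP-D3(BJ)/def2-SVP.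

The barriers come next. In short, with the saddle point and the minima on both sides kept as optimised at B3LYP-D3(BJ)/def2-SVP, the barrier in electronic energy above the separated molecules in the gas phase comes to 17.9 kcal/mol at B3LYP-D3(BJ)/def2-SVP, 21.0 kcal/mol at M06-2X/6-311+G(d,p), 21.4 kcal/mol at ωB97M-V/def2-TZVP and 21.9 kcal/mol at ωB97X-D/6-311+G(d,p).

Now the reaction energies, in the same order of levels. The geometry's own level has a -9.6 kcal/mol reaction energy in electronic energy between the separate, relaxed molecules of the two sides at B3LYP-D3(BJ)/def2-SVP in the gas phase. Next I note a -11.9 kcal/mol reaction energy in electronic energy between the separate, relaxed molecules of the two sides at M06-2X/6-311+G(d,p)//B3LYP-D3(BJ)/def2-SVP in the gas phase. Then comes a -11.7 kcal/mol reaction energy in electronic energy between the separate, relaxed molecules of the two sides at ωB97M-V/def2-TZVP//B3LYP-D3(BJ)/def2-SVP in the gas phase. The remaining entry is a -9.8 kcal/mol reaction energy in electronic energy between the separate, relaxed molecules of the two sides at ωB97X-D/6-311+G(d,p)//B3LYP-D3(BJ)/def2-SVP in the gas phase.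

Only the shifts of the barrier are left. Set against B3LYP-D3(BJ)/def2-SVP, M06-2X/6-311+G(d,p)//B3LYP-D3(BJ)/def2-SVP raises the barrier, counted from the separated molecules, by 3.1 kcal/mol, both in electronic energy in the gas phase. Set against B3LYP-D3(BJ)/def2-SVP, ωB97M-V/def2-TZVP//B3LYP-D3(BJ)/def2-SVP raises the barrier, counted from the separated molecules, by 3.5 kcal/mol, both in electronic energy in the gas phase. Set against B3LYP-D3(BJ)/def2-SVP, ωB97X-D/6-311+G(d,p)//B3LYP-D3(BJ)/def2-SVP raises the barrier, counted from the separated molecules, by 4.0 kcal/mol, both in electronic energy in the gas phase.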